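`C[Si:3]Br.C[SiH:8](C)C`

On seeing the structures, the forecaster thought of Si3 before anything else, and it reasoned that a silicon bearing only a methyl group and a bromine would hold a lone pair and an empty p orbital. The step as drawn is `C[Si:3]Br.C[SiH:8](C)C>>C[Si@@H:3](Br)[Si:8](C)(C)C`. The step drawn here, read from left to right, is an insertion of a silylene into the Si-H bond of a hydrosilane. The silylene in this step bears a bromine atom on its silicon. Partner A is `C[Si:3]Br`, which bears Si3, and partner B is `C[SiH:8](C)C`, which bears H8 and Si8. Read off the drawing, Si3-Si8 forms, Si3-H8 forms and Si8-H8 breaks, and Si3 ends up bonded to a methyl group, the bromine, Si8 and the former H8, while Si8 keeps its three methyl groups.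

The forecaster pictured the empty orbital on Si3 reaching toward H8 while Si8-H8 lengthened, and it expected the lone pair on Si3 to bind Si8 only afterwards. It reasoned that Si3-H8 should stand much closer to its final value at the transition state than Si3-Si8, which should remain long. The forecaster thought that the bromine would donate into the empty orbital and would make Si3 a less aggressive electrophile. The forecaster expected the three methyl groups on Si8 to make H8 somewhat hydridic and so to help the approach. It reasoned that the electronic barrier would be raised further in free energy by the translational and rotational freedom lost on joining two molecules. The forecaster judged that the transition state would be early because the bonding changes should still be incomplete there.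

Now to the calculation, beginning with the height of the climb. Unless something else is named, an energy here is a free energy (harmonic, 1 M) at ωB97M-V/def2-TZVP on geometries from B3LYP-D3(BJ)/def2-SVP in the gas phase, and a barrier is counted from the separated molecules. The barrier in free energy (harmonic, 1 M) above the separated molecules in the gas phase, always with the saddle point and the minima on both sides as optimised at B3LYP-D3(BJ)/def2-SVP, comes to 11.5 kcal/mol at B3LYP-D3(BJ)/def2-SVP, 12.3 kcal/mol at B3LYP-D3(BJ)/6-31G(d), 5.7 kcal/mol at PBE0-D3(BJ)/def2-SVP, 10.4 kcal/mol at ωB97X-D/def2-TZVP and 11.4 kcal/mol at ωB97M-V/def2-TZVP. The blind forecast of 19.0 kcal/mol for the barrier in free energy (harmonic, 1 M) above the separated molecules at ωB97M-V/def2-TZVP//B3LYP-D3(BJ)/def2-SVP in the gas phase came out 7.6 kcal/mol too high. For the complete step, the calculation has a reaction energy in free energy (harmonic, 1 M) between the separate, relaxed molecules of the two sides at ωB97M-V/def2-TZVP//B3LYP-D3(BJ)/def2-SVP in the gas phase that comes to -31.5 kcal/mol.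

What it costs to reach the geometry of the saddle point is a question about each partner in turn. The electronic distortion energy of partner B at B3LYP-D3(BJ)/def2-SVP in the gas phase, 24.9 kcal/mol, is larger than that of partner A, 1.6 kcal/mol. Set beside these stands an electronic interaction energy of -25.9 kcal/mol between the two distorted partners at the transition state at B3LYP-D3(BJ)/def2-SVP in the gas phase. The path runs in one stage, and the saddle point has a single imaginary frequency of 302i cm-1. Si8-H8 makes up 81% of the stretching of the three forming and breaking bonds in the imaginary mode.

The bonds that change come next, one at a time. The finished silicon-silicon bond on the product side stands at Si3-Si8 measuring 2.35 Å at the product end of the path, and the saddle point has Si3-Si8 measuring 2.44 Å at the transition state. The forecast of 2.85 Å for Si3-Si8 came out 0.41 Å too long. For the hydrogen on Si3, the product side has Si3-H8 measuring 1.49 Å at the product end of the path, and the optimised saddle point has Si3-H8 measuring 1.65 Å at the transition state. The forecast of 1.72 Å for Si3-H8 came out 0.07 Å too long, which counts as a hit. The breaking bond enters as Si8-H8 measuring 1.55 Å at the reactant end of the path and stands as Si8-H8 measuring 1.78 Å at the transition state.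

Lengths alone leave the electronic side of the step open, and the remaining quantities speak to that. For how far the bonds have changed, the bond orders are of Wiberg's kind, in the IAO basis and the charges are IAO charges, at B3LYP-D3(BJ)/def2-SVP. Between the partners, partner A has taken up 0.19 e of charge at the transition state, and partner B has given up 0.19 e of charge at the transition state. The saddle point carries an Si3-Si8 bond order of 0.59 at the transition state, an Si3-H8 bond order of 0.63 and an Si8-H8 bond order of 0.31. On average the three forming and breaking bonds stand at 55% of their change in bond order, with a synchronicity of 0.97 at the transition state. At the transition state, Si3-H8 and Si8-H8 are about equally far along. As to where the saddle point stands on the path, the blind forecast that the transition state would be early does not hold: the transition state is central.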